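On seeing `O=C(O)C[C@H](NC(=O)CN1CCc2ccc(N3CCNCC3)cc2C1)[C:9]#[CH:2].Fc1ccc(C[N:4]=[N+:6]=[N-:1])cc1>>O=C(O)C[C@H](NC(=O)CN1CCc2ccc(N3CCNCC3)cc2C1)[c:9]1[cH:2][n:4](Cc2ccc(F)cc2)[n:6][n:1]1`, the forecaster thought the alkyne was essentially unactivated. The drawing shows a cycloaddition of an azide to a terminal alkyne that gives the 1,4-triazole. The forecaster was shown the drawings, the changing bonds, the method and what was asked, but no number.

Read the drawing as a bench chemist would. The substrate carries its terminal alkyne on a carbon that also bears the amide nitrogen and the acid side chain. C2 is the terminal alkyne carbon, and C9 is the internal one. The azide has the fluorobenzyl group on N4, with N1 at the far end of the chain. C2-N4 forms and C9-N1 forms, which closes the triazole ring.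

The forecaster judged that the saturated carbon on C9 offered only a mild inductive pull and no conjugation. It assumed that the benzyl group was electronically remote and that the fluorine had little effect. The barrier should then resemble that of simple alkyl azides with simple alkynes, set mainly by the cost of bending the two partners. The forecaster expected the large, flexible substrate to hold the azide through contacts from its acid or amide group. The forecaster reasoned that losing some of that contact at the transition state would add to the barrier.

The forecaster reasoned that a strongly exothermic step would leave both new bonds long at the saddle point. It thought N1 was easy to reach and carried much of the azide's nucleophilic density, mistaking it for the nucleophilic end, which in an azide is the substituted nitrogen, N4. On that premise, C9-N1 should be the shorter distance. C2-N4 should be the longer one, since N4 would have to rehybridise and, on the same view, would be less available.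

Now the energies. OrbMol v2 (a neural network potential) provided both energies and geometries. The potential stands in for ωB97M-V with def2-TZVPD. Energies and geometries both carry a correction from a small network taught on like steps at the potential's target DFT level. Gas-phase electronic energy is meant, counted from the complex of both partners. Across the whole step the calculation finds a -70.0 kcal/mol reaction energy, from start to end of the path. For the climb itself it gives a 26.9 kcal/mol barrier. The blind forecast of 22.0 kcal/mol for the barrier turned out 4.9 kcal/mol too low. Just one starting arrangement and conformer of the partners was followed.

Next comes the new ring. The product has a C2-N4 length of 1.35 Å at the product end and C9-N1 at 1.35 Å in the path's last minimum.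

For the numbers on bonding, GFN2-xTB yielded both the charges and the Wiberg bond orders. The two bonds being made show a C2-N4 bond order of 0.28 at the saddle point and a C9-N1 bond order of 0.28. Between the alkyne carbons the structure has a C2-C9 bond order of 2.57. Within the azide chain it has an N4-N6 bond order of 1.45 and an N6-N1 bond order of 2.09.

On to the distances at the transition state. The computed structure has C2-N4 at 2.11 Å at the transition state. The guess of 2.21 Å for C2-N4 turned out 0.10 Å too long. The partner bond comes in with C9-N1 at 2.15 Å in the transition structure. The guess of 2.05 Å for C9-N1 came out 0.10 Å too short.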